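We begin with what the forecaster could see and what it could not: it saw the two structures, the bonds that change, the level and the medium, and it saw no energy, no length and no bond order of the calculation. So we draw what it drew. Partner A is `[H]/N=[CH:3]\N`, which bears H3 and C3, and partner B is `[H]/[N:6]=[CH:8]/[C:9](C)=[C:4]=C`, which bears C4, N6, C8 and C9.

On the board, partner A has C3 carrying H3, an amino group and an imine nitrogen. In partner B, the imine nitrogen N6 is double-bonded to C8, and C8 is joined to C9. C9 carries a methyl group and is double-bonded to C4, the central carbon of an allene. Across the step C3-C4 forms, N6-H3 forms and C3-H3 breaks, while N6-C8 drops to a single bond, C9-C8 rises to a double bond and C4-C9 drops to a single bond. The atoms C3, H3, N6, C8, C9 and C4 make up a ring of six atoms at the transition state.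

The forecaster reasoned that the amino group on C3 would make C3-H3 hydridic and would help carry positive character at C3. It thought that N6 would be a good acceptor for the hydrogen. The forecaster argued that attack at C4 should turn a cumulated system into an ordinary conjugated diene. It judged that reorganising six centres and breaking a strong carbon-hydrogen bond would still demand a real price in energy. The forecaster inferred a figure for the barrier from that balance. The forecaster expected C3-C4 to be still long at the transition state. It expected C3-H3 to be clearly stretched. It assumed a reaction close to thermoneutral or mildly exothermic. The forecaster pictured both new bonds partly made, and it concluded that the transition state should sit near the middle of the path.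

Now we put the calculation on the board. The transition state has a single imaginary frequency of 1534i cm-1, and the path runs in one stage. We follow that mode along the three bonds: of the stretching of the three forming and breaking bonds in the imaginary mode, C3-C4 makes up 1%; of the stretching of the three forming and breaking bonds in the imaginary mode, N6-H3 makes up 50%; of the stretching of the three forming and breaking bonds in the imaginary mode, C3-H3 makes up 50%.

Next come the lengths. C3-H3 opens at a C3-H3 distance of 1.10 Å at the reactant end of the path, and the transition state has a C3-H3 distance of 1.36 Å at the transition state. The forecast of 1.32 Å for C3-H3 came out 0.04 Å too short, which counts as a hit. C3-C4 ends up at a C3-C4 distance of 1.51 Å at the product end of the path, and the transition state has a C3-C4 distance of 2.21 Å at the transition state. The forecast of 2.15 Å for C3-C4 came out 0.06 Å too short, which counts as a hit. For N6-H3 the transition state has an N6-H3 distance of 1.32 Å, and the path closes with an N6-H3 distance of 1.02 Å at the product end of the path.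

How far has each bond come? We need a measure for that, and here the bond orders are of Wiberg's kind, in the IAO basis, at B3LYP-D3(BJ)/def2-SVP. The three forming and breaking bonds carry a bond order of 0.30 for C3-C4 at the transition state, a bond order of 0.43 for N6-H3 and a bond order of 0.45 for C3-H3. Along the chain between them we read a bond order of 1.52 for N6-C8, a bond order of 1.33 for C9-C8 and a bond order of 1.42 for C4-C9. Counted as progress, C3-C4 has made 30% of its change in bond order, N6-H3 has made 49% of its change in bond order, and C3-H3 has made 52% of its change in bond order. On average the three forming and breaking bonds stand at 44% of their change in bond order, with a synchronicity of 0.85 at the transition state. The blind forecast that the transition state would be central holds: this is a central transition state.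

Now the energy. The level is M06-2X/def2-TZVP//B3LYP-D3(BJ)/def2-SVP in the gas phase and the energies are given in electronic energy, unless something else is named; a barrier is counted from the separated molecules. Which pair of frontier orbitals lies closer? Partner A has the HOMO of partner A at -6.5 eV at B3LYP-D3(BJ)/def2-SVP and the LUMO of partner A at 1.1 eV at B3LYP-D3(BJ)/def2-SVP. Partner B has the HOMO of partner B at -6.7 eV at B3LYP-D3(BJ)/def2-SVP and the LUMO of partner B at -1.1 eV at B3LYP-D3(BJ)/def2-SVP. The gap from the HOMO of partner B to the LUMO of partner A at B3LYP-D3(BJ)/def2-SVP, 7.8 eV, is larger than the gap from the HOMO of partner A to the LUMO of partner B at B3LYP-D3(BJ)/def2-SVP, 5.4 eV.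

We split the climb into the bending of each partner and what the bent partners give back. The electronic distortion energy of partner B at B3LYP-D3(BJ)/def2-SVP in the gas phase, 24.7 kcal/mol, is larger than that of partner A, 22.4 kcal/mol. The 22.4 kcal/mol of electronic energy to distort partner A, the 24.7 kcal/mol of electronic energy to distort partner B and the electronic interaction energy of -15.8 kcal/mol between them add up to the barrier of 31.3 kcal/mol in electronic energy above the separated molecules at B3LYP-D3(BJ)/def2-SVP in the gas phase.

The climb we quote for the step is a barrier in electronic energy above the separated molecules at M06-2X/def2-TZVP//B3LYP-D3(BJ)/def2-SVP in the gas phase that comes to 39.4 kcal/mol. The blind forecast of 29.0 kcal/mol for the barrier in electronic energy above the separated molecules at M06-2X/def2-TZVP//B3LYP-D3(BJ)/def2-SVP in the gas phase came out 10.4 kcal/mol too low.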